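Look at the drawing before believing any figure: `C[C:2](C)=[N+:9](CC#N)[B-:8](F)(F)[CH2:4][CH:1]=[CH2:7]>>C[C:2](C)([CH2:7][CH:1]=[CH2:4])[N:9](CC#N)[B:8](F)F`. On the left, B8 carries two fluorine atoms and a chain of three carbons, joined to boron through the methylene C4, with a double bond C7-C1 at its far end. B8 bears the negative formal charge and N9 the positive one. N9 also holds a methylene bearing the cyano group, and it is double-bonded to C2, which holds two methyl groups.

As drawn, from left to right, this step is a transfer of the allyl group from boron to the imine carbon within the adduct of an allylborane with an imine, over a ring of six, giving an aminoborane.

Compare the two sides. C7-C2 is a new bond and C4-B8 is lost. C1-C4 rises to a double bond, C7-C1 drops to a single bond, and N9-C2 drops to a single bond. In the optimised transition state, the ring of six reacting atoms is a boat.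

What has to be known now? How high is the saddle point, and what does "how high" mean? One saddle point can carry several barriers, all of them correct, so each figure has to state what it counts.

First the convention: here the level is ωB97M-V/def2-TZVP//B3LYP-D3(BJ)/def2-SVP in the gas phase, energies are told in electronic energy and a barrier is measured from the reactant at its lowest located minimum, save where something else is named. On that footing, the step faces a 20.4 kcal/mol barrier in electronic energy above the reactant at its lowest located minimum at ωB97M-V/def2-TZVP//B3LYP-D3(BJ)/def2-SVP in the gas phase.

A sceptic asks next what that figure leaves out of account. Zero-point energy is the first candidate. Once it is included, the step has a 20.9 kcal/mol barrier in electronic energy with zero-point energy above the reactant at its lowest located minimum at ωB97M-V/def2-TZVP//B3LYP-D3(BJ)/def2-SVP in the gas phase.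

And the enthalpy? The enthalpy of activation is the difference in enthalpy between the transition state and the reactant, which adds zero-point and thermal motion to the electronic energy. The calculation arrives at a 19.9 kcal/mol barrier in enthalpy above the reactant at its lowest located minimum at ωB97M-V/def2-TZVP//B3LYP-D3(BJ)/def2-SVP in the gas phase.

What happens when free energy is the measure? The harmonic treatment brings a 22.8 kcal/mol barrier in free energy (harmonic, 1 atm) above the reactant at its lowest located minimum at ωB97M-V/def2-TZVP//B3LYP-D3(BJ)/def2-SVP in the gas phase. Does the geometry level tell the same tale? There, the barrier, counted from the reactant at its lowest located minimum, rises by 2.4 kcal/mol when free energy (harmonic, 1 atm) takes the place of electronic energy at B3LYP-D3(BJ)/def2-SVP in the gas phase.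

How much hangs on the low modes? Treated after Grimme, they yield a 22.4 kcal/mol barrier in free energy (low modes after Grimme, 1 atm) above the reactant at its lowest located minimum at ωB97M-V/def2-TZVP//B3LYP-D3(BJ)/def2-SVP in the gas phase.

One convention is still open: what does the standard state do to each of these? The harmonic treatment now comes to a 22.8 kcal/mol barrier in free energy (harmonic, 1 M) above the reactant at its lowest located minimum at ωB97M-V/def2-TZVP//B3LYP-D3(BJ)/def2-SVP in the gas phase. The treatment after Grimme comes to a 22.4 kcal/mol barrier in free energy (low modes after Grimme, 1 M) above the reactant at its lowest located minimum at ωB97M-V/def2-TZVP//B3LYP-D3(BJ)/def2-SVP in the gas phase.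

Where does the step lead?

The path has a -17.1 kcal/mol reaction energy in electronic energy between the minima at the two ends of the path at ωB97M-V/def2-TZVP//B3LYP-D3(BJ)/def2-SVP in the gas phase.

The path shows a -15.3 kcal/mol reaction energy in electronic energy between the minima at the two ends of the path at B3LYP-D3(BJ)/def2-SVP in the gas phase.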